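`O=[c:2]1[o:3][c:4](-c2cccc(-c3cccnc3)c2)[n:5][s:6]1`

Note to self, groups on the reacting atoms: C4 carries a phenyl ring, and C2 carries an exocyclic carbonyl oxygen, in `O=[c:2]1[o:3][c:4](-c2cccc(-c3cccnc3)c2)[n:5][s:6]1>>O=[C:2]=[O:3].c1cncc(-c2cccc([C:4]#[N+:5][S-:6])c2)c1`.

As drawn, from left to right, this step is a loss of carbon dioxide from a 1,3,4-oxathiazol-2-one to a nitrile sulfide.

The heterocycle is a five-membered ring, neutral as drawn, and it holds three different heteroatoms: O3, N5 and S6. Going round it, C2 is the carbonyl carbon, bonded to O3 and to S6. O3 links C2 to C4. C4 bears the aryl substituent and is double-bonded to N5. N5 is bonded to S6, and S6 is bonded to C2. None of these five ring atoms bears a hydrogen. The phenyl ring on C4 carries a pyridine ring at its meta position, joined through the pyridine carbon meta to the ring nitrogen. Neither of these two outer rings has a bond that changes as drawn, and the pyridine nitrogen has no formal charge on either side of the arrow.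

Two bonds break, both of them in the heterocycle: C4-O3 breaks, and S6-C2 breaks. The ring falls into two pieces, one holding C2, O3 and the exocyclic oxygen, the other holding C4, N5 and S6 with the aryl group. The nitrogen-sulfur bond stays in place, and no bond forms between atoms that were apart.

C2-O3 rises to a double bond. The small product is `O=[C:2]=[O:3]`, with C2 between two doubly bonded oxygens. The large product is `[S-:6][N+:5]#[C:4]c1cccc(-c2cccnc2)c1`: C4-N5 is drawn as a triple bond, N5 has a formal positive charge, and S6 has a formal negative charge and one remaining bond.

Both barriers count from the reactant at its lowest located minimum, at B3LYP-D3(BJ)/def2-SVP, with geometries and harmonic frequencies of that level, as an ideal gas at 298.15 K and 1 atm; in this class one molecule passes through the saddle point. Added here are the changes in zero-point energy and thermal enthalpy and the entropy term, which is minus the temperature times the change in entropy. This reaction's barrier: 34.2 kcal/mol in electronic energy, 30.8 kcal/mol in free energy; the correction is -3.4 kcal/mol. By itself the entropy term is -1.9 kcal/mol: on one molecule's way to the saddle point, translation and nearly all rotation stay as they were. 197 reactions counted for the class: a median correction of -3.4 kcal/mol, four in five between -4.0 kcal/mol and -2.9 kcal/mol; here it lies inside that range. For a further reaction of the class: its electronic barrier less 3.4 kcal/mol, margin 0.6 kcal/mol: enough in at least four of five counted reactions. For this reaction the median correction gives 30.8 kcal/mol, the computed barrier 30.8 kcal/mol: a gap of 0.0 kcal/mol, inside the margin. B3LYP-D3(BJ)/def2-SVP puts this step's electronic barrier too low: on the same geometries ωB97M-V/def2-TZVP gives 42.0 kcal/mol.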